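Start with the groups, as drawn in `N#CC[C@H:7]1[CH2:8][CH2:1][C:4]1=O>>N#CC[CH:7]=[C:4]=O.[CH2:8]=[CH2:1]`. C4 is a ketone carbon, with the carbonyl oxygen on it. Right next to it stands C7, which carries one hydrogen and a cyanomethyl arm and is the one stereocentre in the molecule. C8 and C1 are bare methylene carbons, and C1 is the neighbour of the carbonyl carbon on its other side.

The step drawn here, read from left to right, is a [2+2] cycloreversion of a cyclobutanone to a ketene and an alkene.

The reactant `N#CC[C@H:7]1[CH2:8][CH2:1][C:4]1=O` holds a single four-membered carbocycle with the ketone in it. Going round the ring: C7 to C8, C8 to C1, C1 to C4, and C4 back to C7. The cyano group stands outside the ring, one methylene away from C7, and its triple bond is the same on both sides of the arrow. The carbonyl oxygen also stays where it is, on C4.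

Two ring bonds break, C7-C8 and C1-C4, and these two share no atom. The other two ring bonds are the ones that remain, and each of them changes: C7-C4 rises to a double bond, and C8-C1 rises to a double bond. No bond joins atoms that were apart in the reactant, so the one ring opens into two separate molecules.

New on the right are the ketene `N#CC[CH:7]=[C:4]=O`, where C4 now bears only C7 and oxygen, each by a double bond, and C7 has stopped being a stereocentre, and ethene `[CH2:8]=[CH2:1]`, with C8 and C1 as its two methylene ends.

Barriers from the reactant at its lowest located minimum, in electronic energy, in the gas phase, on geometries optimised at B3LYP-D3(BJ)/def2-SVP.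

+2.2 kcal/mol: by so much this step's barrier moves from M06-2X/def2-TZVP, 54.0 kcal/mol, to ωB97M-V/def2-TZVP, 56.2 kcal/mol.

The 41 steps of its class computed alike show +2.3 kcal/mol in the median for that change, eight of ten between +1.9 kcal/mol and +3.2 kcal/mol: this step lies inside that span.

In eight of ten or more of these steps the class's median, added to the barrier at M06-2X/def2-TZVP, gave the barrier at ωB97M-V/def2-TZVP to within 0.9 kcal/mol: on a next step of the class computed alike allow for that much.

Held against this step: the sum, 56.3 kcal/mol, lies 0.1 kcal/mol from the barrier at ωB97M-V/def2-TZVP, 56.2 kcal/mol: inside the allowance.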